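In `C[C:4](C)=[N+:3]=[N-:6].C[N:7]=[CH2:2]>>C[C:4]1(C)[N:3]=[N:6][N:7](C)[CH2:2]1` the bonds to be made are C4-C2 and N6-N7, while C4-N3 and C2-N7 each drop to a single bond. As drawn, from left to right, this step is a 1,3-dipolar cycloaddition of a diazo compound to an imine. The diazo compound contributes a three-atom unit, C4, N3 and N6, in which C4 is double-bonded to N3 and N3 is double-bonded to N6. C4 carries two methyl groups and has no hydrogen. N3 bears a formal positive charge and N6 a formal negative charge, so the molecule as a whole is neutral although both of its nitrogens are charged as drawn. The imine contributes a two-atom unit, C2 and N7, joined by a double bond. C2 is a methylene end with two hydrogens, and N7 carries one methyl group. The two units join end to end: the carbon end of the diazo unit meets the carbon end of the imine, and the terminal nitrogen of the diazo unit meets the imine nitrogen. C4-C2 is therefore a new carbon-carbon bond, and N6-N7 is a new nitrogen-nitrogen bond. Every atom of both reactants ends up in the product, and no bond is broken outright. The product contains a new five-membered ring of C4, N3, N6, N7 and C2, and the double bond of the ring lies between N3 and N6. C4 is now a quaternary carbon bearing both methyl groups, C2 is a ring methylene, N7 is a ring nitrogen bearing its methyl group, and every ring atom is formally uncharged. Geometries from B3LYP-D3(BJ)/def2-SVP; on them electronic energies in the gas phase, barriers from the separated molecules. From B3LYP/def2-SVP to B3LYP-D3(BJ)/def2-SVP this step's barrier goes from 18.4 kcal/mol to 11.5 kcal/mol: by -6.9 kcal/mol. The class's own record, 54 steps computed alike: a median move of -8.5 kcal/mol, eight of ten from -10.2 kcal/mol to -6.6 kcal/mol: this step lies inside that span. A next step of this class computed alike: its barrier at B3LYP/def2-SVP plus the class's median, give or take 1.9 kcal/mol, is what to expect at B3LYP-D3(BJ)/def2-SVP: it held in eight of ten or more of these steps. For this step the sum is 9.9 kcal/mol and the barrier at B3LYP-D3(BJ)/def2-SVP 11.5 kcal/mol: 1.6 kcal/mol apart, within the allowance; with nothing added the two barriers lie 6.9 kcal/mol apart; this step is one of the 54 steps counted.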